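On the board we have `Cl[C:4](=[CH2:7])[CH:2]=[O:1].CCO[CH:6]=[CH2:5]>>CCO[C@@H:6]1[O:1][CH:2]=[C:4](Cl)[CH2:7][CH2:5]1`. Of the three places along the path, is it at the transition state that the oxygen atom of the aldehyde group is most negative? As drawn, an aldehyde whose carbonyl group sits beside a chlorine-bearing vinyl group meets an ethyl vinyl ether, and a six-membered ring with one oxygen atom in it results. Two bonds form, C7-C5 and O1-C6. To name the molecules, partner A is `[CH2:7]=[C:4](Cl)[CH:2]=[O:1]`, which bears O1, C2, C4 and C7, and partner B is `[CH2:5]=[CH:6]OCC`, which bears C5 and C6. We also keep in mind that at the reactant end of the path the two partners lie side by side in one complex.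

Atom by atom, the IAO charge, at B3LYP-D3(BJ)/def2-SVP, in e at the reactant end of the path, then at the transition state, then at the product end: C7 -0.23, -0.20, -0.24; C4 -0.06, -0.13, -0.08; C2 0.26, 0.17, 0.03; O1 -0.38, -0.49, -0.35; C5 -0.37, -0.32, -0.25; C6 0.07, 0.16, 0.28. O1 is the carbonyl oxygen of the aldehyde, bonded to C2 as drawn, and of the three places it is at the transition state that O1 is most negative: by 0.11 e against the reactant end of the path, by 0.14 e against the product end.

The Wiberg bond orders (IAO basis, at B3LYP-D3(BJ)/def2-SVP) of the bonds that change, again at the reactant end of the path, the transition state and the product end: C7-C5 0.00, 0.50, 1.00; O1-C6 0.00, 0.14, 0.91; C4-C2 1.03, 1.29, 1.78; C7-C4 1.83, 1.37, 1.02; C2-O1 1.87, 1.59, 1.05; C5-C6 1.87, 1.41, 0.99. C7-C5 joins the two methylene ends of the partners, O1-C6 joins the carbonyl oxygen to the carbon that bears the ethoxy group, and at the transition state C7-C5, which forms, has gone through 50% of its change in bond order, the most among the bonds that form or break, and O1-C6, which forms, through 15%, the least. A synchronicity of 1 would mean that the bonds that form or break (C7-C5 and O1-C6) have all gone through the same share of their change in bond order at the transition state; it is 0.47, and the bonds that only change their order are not counted in it. The reacting atoms close a ring of six atoms at the exo transition state, and each partner has to be bent out of its resting shape on the way: to reach its shape at the transition state partner A needs 15.2 kcal/mol of electronic energy and partner B 10.2 kcal/mol at B3LYP-D3(BJ)/def2-SVP in the gas phase: the larger part of the distortion is partner A's. Beside that cost the calculation places an electronic interaction energy of -16.5 kcal/mol between the two distorted partners at the transition state at B3LYP-D3(BJ)/def2-SVP in the gas phase.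

Reactant end of the path, transition state, product end: in that order, the sum of the Wiberg orders of the changing bonds that end at one atom: O1 (O1-C6 and C2-O1): 1.87, 1.73, 1.96, the transition state's the lowest of the three. Lowest at the transition state, by 0.10 or more against both ends, in 95, neither lowest nor highest by that much in 5, highest in 0: that is how the sum of the orders of an atom's changing bonds stands in every 100 labelled atoms, in the steps computed for this set as this one was, that have two or more such bonds and are more negative at the transition state than at either end of the path; O1 is among the 95 with the lowest sum at the transition state.

For the two molecules closing the ring through C7-C5 and O1-C6 we arrive at a 16.5 kcal/mol barrier in electronic energy above the separated molecules at ωB97M-V/def2-TZVP//B3LYP-D3(BJ)/def2-SVP in the gas phase.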